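I start with the drawing, `C#[C:5][CH:8](N)[O:2][C:7](C)=O>>N[CH:8]=[O:2].C#[C:5][C:7](C)=O`. C8 carries an amino group, one hydrogen, O2 and C5. C5 is the inner carbon of a terminal alkyne. O2 links C8 to C7, so O2 is the ester oxygen. C7 is the carbonyl carbon of an acetyl group, and its methyl group sits right beside it.

Now the two sides of the arrow. One product keeps C8, O2 and the amino group: `NC=O`. The other keeps C5 and C7: `C#[C:5][C:7](C)=O`. There the alkyne is joined straight to the acetyl carbonyl. No hydrogen moves in the drawing. The triple bond stands on both sides, and C7 keeps its carbonyl oxygen.

I list the bonds. C7-C5 forms. C8-C5 breaks. C7-O2 breaks. C8-O2 rises to a double bond. So the acetyl carbon C7 trades O2 for C5 in the same step. At the transition state the reacting atoms form a ring of four atoms.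

What should a step like this cost? The forecaster reasoned that a four-centre exchange of this kind would be costly. It expected some relief from the amino lone pair and from the new amide carbonyl.

Which bonds should move, and in what order? The forecaster reasoned that the amino group on C8 would push electron density toward O2. It mistakenly took that push to loosen C7-O2 and leave C7 electrophilic, though a more electron-rich O2 would tend to strengthen that bond and make C7 less electrophilic. The forecaster judged C5 a poor nucleophile and expected C8-C5 to stay strong. It expected C7-C5 to begin forming before C8-C5 had stretched much. The forecaster pictured two stages through one transition state: an acyl transfer, then a carbon-carbon fragmentation. It expected the saddle point to come with the acyl transfer advanced and the scission incomplete. The transition state should therefore sit central in its geometry.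

I carry those guesses onto the path. What follows is electronic energy at B3LYP-D3(BJ)/def2-SVP in the gas phase wherever nothing else is named, with each barrier counted from the minimum at the reactant end of the path. The bond orders are of Wiberg's kind, in the IAO basis and the charges are IAO charges.

I fix my eye on the three bonds that form or break. 27% into the stretch of the path in which the bonds change, the electronic energy at B3LYP-D3(BJ)/def2-SVP in the gas phase stands at 42.5 kcal/mol above the minimum at the reactant end of the path; C7-C5 is 2.14 Å long (bond order 0.14), C8-C5 is 1.77 Å long (0.76), C7-O2 is 1.46 Å long (0.84).

Next I want the top of the climb. Where does it lie? The transition state lies at 49% of the stretch of the path in which the bonds change.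

How high is it? The calculation gives a barrier in electronic energy above the minimum at the reactant end of the path at B3LYP-D3(BJ)/def2-SVP in the gas phase that comes to 59.2 kcal/mol. Beside it I set a barrier in electronic energy above the minimum at the reactant end of the path at ωB97M-V/def2-TZVP//B3LYP-D3(BJ)/def2-SVP in the gas phase that comes to 61.8 kcal/mol.

On the height: the blind forecast of 45.0 kcal/mol for the barrier in electronic energy above the minimum at the reactant end of the path at B3LYP-D3(BJ)/def2-SVP in the gas phase was 14.2 kcal/mol too low.

Then the place of the saddle point. The blind forecast that the transition state would be central holds: judged by how far the bond changes have come, the transition state is central.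

I go past the top and look at the same three bonds again. 74% into the stretch of the path in which the bonds change, the electronic energy at B3LYP-D3(BJ)/def2-SVP in the gas phase stands at 39.3 kcal/mol above the minimum at the reactant end of the path; C7-C5 is 1.66 Å long (bond order 0.83), C8-C5 is 2.29 Å long (0.07), C7-O2 is 1.83 Å long (0.29). At 74% of that stretch the path is not yet at its end: the energy there lies 41.4 kcal/mol above the minimum at the product end of the path. I note a reaction energy in electronic energy between the minima at the two ends of the path at B3LYP-D3(BJ)/def2-SVP in the gas phase that comes to -2.1 kcal/mol.

Do the three bonds change together or one after the other? C7-C5 reaches half of its change at 52% of the stretch of the path in which the bonds change. C8-C5 reaches half of its change at 41% of that stretch. C7-O2 reaches half of its change at 55% of that stretch. C7-C5 and C7-O2 are about equally far along at the transition state.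

Now the sequence. The blind forecast that C7-C5 would change before C8-C5 along the path has the numbers leaning against it: they put C8-C5 ahead, though not by enough on every measure for a firm call.

One thing remains, the shape of the whole path: the forecast that the path would run in two stages does not hold: the path has a single stage.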